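Start with the drawing: `Br[C:7]#[N+:4][O-:8].C[C:3](C)=[CH:9]c1cccnc1>>C[C:3]1(C)[C:7](Br)=[N:4][O:8][C@@H:9]1c1cccnc1`. On `[O-:8][N+:4]#[C:7]Br`, C7 carries a bromine atom and is bound to N4, which carries a formal plus charge and is bound to O8, which carries a formal minus charge. On the alkene `C[C:3](C)=[CH:9]c1cccnc1`, C3 carries two methyl groups, and C9 carries one hydrogen and a pyridine ring.

As drawn, from left to right, this step is a 1,3-dipolar cycloaddition of a nitrile oxide to an alkene.

Two bonds form, C7-C3 and O8-C9, and a ring of five atoms closes: C3, C7, N4, O8 and C9. C3-C9 drops to a single bond, and the carbon-nitrogen triple bond of the dipole becomes a double bond.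

What height should you guess for the climb? The forecaster reasoned that the bromine would lower the frontier orbital energies of the dipole and make it a reactive partner. It reasoned that C7 must still approach a carbon with two methyl groups on it. A trisubstituted alkene should also react more slowly than a terminal one, and conjugation with the pyridine ring should be lost at the transition state. The forecaster concluded that the barrier would lie somewhat above those of simple terminal alkenes.

And the energy of the whole step? The forecaster reasoned that trading two pi bonds for two sigma bonds would be strongly downhill. It expected the lost conjugation and the new quaternary carbon to trim that slightly. It concluded that the step would be clearly downhill but not extremely so.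

Now to the calculation. Unless the sentence names something else, read every energy as electronic energy at ωB97M-V/def2-TZVP on geometries from B3LYP-D3(BJ)/def2-SVP in the gas phase and every barrier as measured from the separated molecules. What does the saddle point cost? The calculation gives a 12.8 kcal/mol barrier above the separated molecules, in electronic energy at ωB97M-V/def2-TZVP//B3LYP-D3(BJ)/def2-SVP in the gas phase. On the height of that climb, the blind forecast of 15.0 kcal/mol for the barrier in electronic energy above the separated molecules at ωB97M-V/def2-TZVP//B3LYP-D3(BJ)/def2-SVP in the gas phase came out 2.2 kcal/mol too high.

From what point do you count? Two partners can also sit together as a complex. From that complex you get an 18.6 kcal/mol barrier above the complex of the two partners, in electronic energy at ωB97M-V/def2-TZVP//B3LYP-D3(BJ)/def2-SVP in the gas phase. How far apart do the two zeros lie? Counted from the complex of the two partners the barrier in electronic energy at B3LYP-D3(BJ)/def2-SVP in the gas phase is 7.7 kcal/mol higher than counted from the separated molecules. The depth of the complex is no sharp number here: in a double-zeta basis close partners borrow each other's basis functions, and that lowers both the complex and the transition state by a few kcal/mol against the separated molecules.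

Now keep the structures and swap the method. One set of structures, the saddle point and the minima on both sides as optimised at B3LYP-D3(BJ)/def2-SVP, gives a barrier in electronic energy above the separated molecules in the gas phase of 7.0 kcal/mol at B3LYP-D3(BJ)/def2-SVP, 9.1 kcal/mol at B3LYP-D3(BJ)/def2-TZVP, 16.2 kcal/mol at M06-2X/def2-TZVP, 8.3 kcal/mol at PBE0-D3(BJ)/def2-SVP and 12.8 kcal/mol at ωB97M-V/def2-TZVP. Take each shift in turn. Going from B3LYP-D3(BJ)/def2-SVP to B3LYP-D3(BJ)/def2-TZVP//B3LYP-D3(BJ)/def2-SVP, in electronic energy in the gas phase, raises the barrier, counted from the separated molecules, by 2.1 kcal/mol. Then, going from B3LYP-D3(BJ)/def2-SVP to PBE0-D3(BJ)/def2-SVP//B3LYP-D3(BJ)/def2-SVP, in electronic energy in the gas phase, raises the barrier, counted from the separated molecules, by 1.3 kcal/mol. Finally, going from B3LYP-D3(BJ)/def2-SVP to M06-2X/def2-TZVP//B3LYP-D3(BJ)/def2-SVP, in electronic energy in the gas phase, raises the barrier, counted from the separated molecules, by 9.2 kcal/mol.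

Where does the step lead? The step delivers a reaction energy that comes to -40.2 kcal/mol between the minima at the two ends of the path, in electronic energy at B3LYP-D3(BJ)/def2-SVP in the gas phase. The path ends with a reaction energy that comes to -50.6 kcal/mol between the minima at the two ends of the path, in electronic energy at ωB97M-V/def2-TZVP//B3LYP-D3(BJ)/def2-SVP in the gas phase. The two sides show a reaction energy that comes to -57.9 kcal/mol between the separate, relaxed molecules of the two sides, in electronic energy at ωB97M-V/def2-TZVP//B3LYP-D3(BJ)/def2-SVP in the gas phase. The blind forecast of -42.0 kcal/mol for the reaction energy in electronic energy between the separate, relaxed molecules of the two sides at ωB97M-V/def2-TZVP//B3LYP-D3(BJ)/def2-SVP in the gas phase came out 15.9 kcal/mol too high.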